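Look at `N[C:7](=O)[C:6](=[O:1])[CH2:3][C:4](O)=[O:8]` with me and read off what sits where. C6 is a ketone carbon, doubly bonded to O1. On one side it carries C7, the carbon of a primary amide group; on the other it carries the methylene C3. C3 in turn is joined to C4, the carbon of a carboxylic acid group, and O8 is that group's doubly bonded oxygen.

What has to happen to reach `[C-:6]#[O+:1]` and `[CH2:3]=[C:4](O)[O:8][C:7](N)=O`? C6 leaves with O1 as carbon monoxide. C7-C6 breaks and C3-C6 breaks. The amide carbon needs a new partner: C7-O8 forms. In the drawn products C4-O8 drops to a single bond, C3-C4 rises to a double bond, and C6-O1 rises to a triple bond. In all, one bond forms and two break. At the saddle point, five of the six labelled atoms form a ring, and one of the changing bonds lies outside that ring.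

Now you need an energy. Here is the convention: energies are given in electronic energy at B3LYP-D3(BJ)/def2-SVP in the gas phase, unless something else is named, and a barrier is counted from the minimum at the reactant end of the path. The saddle point and the minima on both sides were optimised at B3LYP-D3(BJ)/def2-SVP, and each of the other levels is a single point on those geometries.

How high is the barrier? And how does the number differ when another level is put on these same geometries? Take the differences one level at a time. For the first of the other levels, going from B3LYP-D3(BJ)/def2-SVP to B3LYP/def2-SVP//B3LYP-D3(BJ)/def2-SVP, in electronic energy in the gas phase, moves the barrier, counted from the minimum at the reactant end of the path, by 0.1 kcal/mol, which counts as about the same. What about the next level? Here going from B3LYP-D3(BJ)/def2-SVP to M06-2X/def2-TZVP//B3LYP-D3(BJ)/def2-SVP, in electronic energy in the gas phase, moves the barrier, counted from the minimum at the reactant end of the path, by 0.9 kcal/mol, which counts as about the same. And for the remaining level, going from B3LYP-D3(BJ)/def2-SVP to ωB97M-V/def2-TZVP//B3LYP-D3(BJ)/def2-SVP, in electronic energy in the gas phase, moves the barrier, counted from the minimum at the reactant end of the path, by 0.5 kcal/mol, which counts as about the same.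

With the differences in hand you can take in the barriers themselves, in the same order of levels: on the geometries optimised at B3LYP-D3(BJ)/def2-SVP, the saddle point's and those of the minima on both sides, the barrier in electronic energy above the minimum at the reactant end of the path in the gas phase comes to 67.1 kcal/mol at B3LYP-D3(BJ)/def2-SVP, 67.2 kcal/mol at B3LYP/def2-SVP, 66.2 kcal/mol at M06-2X/def2-TZVP and 67.6 kcal/mol at ωB97M-V/def2-TZVP.

What of the energy between the two ends of the path? To begin, the calculation finds a reaction energy in electronic energy between the minima at the two ends of the path at B3LYP-D3(BJ)/def2-SVP in the gas phase that comes to 28.4 kcal/mol. Next comes a reaction energy in electronic energy between the minima at the two ends of the path at B3LYP/def2-SVP//B3LYP-D3(BJ)/def2-SVP in the gas phase that comes to 27.2 kcal/mol. Then you have a reaction energy in electronic energy between the minima at the two ends of the path at M06-2X/def2-TZVP//B3LYP-D3(BJ)/def2-SVP in the gas phase that comes to 20.2 kcal/mol. The list closes with a reaction energy in electronic energy between the minima at the two ends of the path at ωB97M-V/def2-TZVP//B3LYP-D3(BJ)/def2-SVP in the gas phase that comes to 22.6 kcal/mol.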